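The groups on and next to the reacting atoms can be read straight off the drawn step: `C[Se@@:3](=[O:2])[CH2:4][CH2:5]c1ccc(C#N)cc1>>C[Se:3][OH:2].N#Cc1ccc([CH:5]=[CH2:4])cc1`.

The step drawn here, read from left to right, is a selenoxide syn elimination.

What does selenium carry in the reactant `C[Se@@:3](=[O:2])[CH2:4][CH2:5]c1ccc(C#N)cc1`? Se3 has three partners: a methyl group, the oxygen O2 by a double bond, and the methylene carbon C4. Selenium is drawn with a defined configuration, and the molecule is drawn without formal charges.

What lies next along the chain? C4 is joined to C5, another methylene carbon. C5 carries H5 and is bound directly to a benzene ring, and that ring bears a cyano group para to C5.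

What stands on the product side? There are two separate molecules. In `C[Se:3][OH:2]`, Se3 is bound to its methyl group and to O2, and O2 carries the former H5 as a hydroxyl group. In `[CH2:4]=[CH:5]c1ccc(C#N)cc1`, the ring with its cyano group bears a vinyl group, with C5 as the ring-bound carbon and C4 as the methylene end.

Which bonds change? H5 passes from C5 to O2: H5-C5 breaks and H5-O2 forms. C4-Se3 breaks as well, which parts selenium from the chain. C5-C4 rises to a double bond, and Se3-O2 drops to a single bond.

The geometries come from B3LYP-D3(BJ)/def2-SVP and stay the same at both levels; the energies are electronic, in the gas phase; a reaction energy is the difference between the separate, relaxed molecules of the two sides. The reaction energy of this step is 1.1 kcal/mol at M06-2X/def2-TZVP, 2.3 kcal/mol at ωB97M-V/def2-TZVP; the shift is +1.2 kcal/mol. Over 99 counted steps of this class, the median shift is +1.0 kcal/mol, with eight of ten between +0.6 kcal/mol and +1.4 kcal/mol; this step, one of those counted, lies inside that span. For a further step in this class, add 1.0 kcal/mol to its reaction energy at M06-2X/def2-TZVP to estimate the one at ωB97M-V/def2-TZVP, with a margin of 0.4 kcal/mol, as far as that span reaches from the median; the margin tells how well the one level can stand in for the other in this class, not how accurate either is. Worked on this step, 1.1 kcal/mol plus 1.0 kcal/mol makes 2.1 kcal/mol, where ωB97M-V/def2-TZVP gives 2.3 kcal/mol; the two values lie 0.2 kcal/mol apart, inside the margin.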